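The methoxy member: `CO[C:6]1=[CH:5][CH2:9][O:4][S@:8](=O)[CH2:7]1>>CO[C:6]([CH:5]=[CH2:9])=[CH2:7].O=[S:8]=[O:4]`. The hydrogen member: `O=[S@@:8]1[CH2:7][CH:6]=[CH:5][CH2:9][O:4]1>>O=[S:8]=[O:4].[CH2:7]=[CH:6][CH:5]=[CH2:9]`. As drawn, from left to right, either reaction is a retro-hetero-Diels-Alder loss of sulfur dioxide from a sultine to a diene.

The single change between the two structures is the group on C6: methoxy in the methoxy member, hydrogen in the hydrogen member. Each reactant is a six-membered ring running S8, O4, C9, C5, C6, C7 and back to S8, with a double bond between C5 and C6 and one further oxygen on S8. In both members C7-S8 and C9-O4 break, and no bond to a new partner forms. C7-C6 rises to a double bond, C5-C9 rises to a double bond, O4-S8 rises to a double bond, and C6-C5 drops to a single bond. The changed group sits on C6, an atom that keeps its neighbours, next to C7, which loses its bond to S8. The products are sulfur dioxide, built from S8, O4 and the other oxygen, and a diene with the carbon chain C7, C6, C5, C9: butadiene from the hydrogen member, and the same chain with the methoxy group on C6 from the methoxy member.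

No structure is optimised anew for the other kind of energy: geometries and harmonic frequencies are those of B3LYP-D3(BJ)/def2-SVP; the level and the medium stay the same throughout: B3LYP-D3(BJ)/def2-SVP, in the gas phase; at 1.0 kcal/mol or less a gap counts as too close to call; the zero of both barriers is the reactant at its lowest located minimum; the free energies are for 298.15 K, each molecule taken as an ideal gas at 1 atm. The methoxy member's barrier stands at 17.9 kcal/mol and the hydrogen member's at 21.5 kcal/mol in electronic energy: the two lie 3.6 kcal/mol apart, and the methoxy member has the lower barrier. In free energy the barrier is 16.5 kcal/mol for the methoxy member and 19.5 kcal/mol for the hydrogen member: the methoxy member has the lower barrier, by 3.0 kcal/mol. The barriers move by -1.4 kcal/mol for the methoxy member and by -2.0 kcal/mol for the hydrogen member between electronic energy and free energy: the gap (the hydrogen member's barrier less the methoxy member's) goes from +3.6 kcal/mol to +3.0 kcal/mol and so moves by 0.6 kcal/mol. Among 289 counted pairs that 249 reactions of the class form, the sizes of the moves have these medians: 1.9 kcal/mol for a barrier, 0.3 kcal/mol for a gap; for eight of ten gaps the move is 0.6 kcal/mol or less; among the 148 pairs with a called gap in electronic energy the order is the same in free energy for 138, the other way round for none and too close to call for 10; this pair is one of those counted. With a further pair of the class in view, the gap in free energy is usually found within 0.6 kcal/mol of the gap in electronic energy; a single barrier is another matter: its median move, 1.9 kcal/mol, is at least twice the gap's, 0.3 kcal/mol; how true the harmonic treatment is lies outside these numbers. This pair's own move of the gap, 0.6 kcal/mol, lies within the 0.6 kcal/mol that covers eight cases of ten; the pair's order holds: the methoxy member has the lower barrier in electronic energy and in free energy.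

How often such an estimate holds was counted on some computed cases of the class; for further cases it may hold less often.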